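`CC(C)/[CH:7]=[S+:3]/[O-:9].CC(C)O[CH:8]=[CH2:5]>>CC(C)O[C@H:8]1[C@H:7](C(C)C)[S:3][O:9][CH2:5]1`

`CC(C)/[CH:7]=[S+:3]/[O-:9].C1CC([CH:8]=[CH2:5])C1>>CC(C)[C@H:7]1[S:3][O:9][CH2:5][C@@H:8]1C1CCC1`

Read from left to right, both reactions drawn here are of one class: each is a 1,3-dipolar cycloaddition of a sulfine (a thiocarbonyl oxide) to an alkene.

The isopropoxy member and the cyclobutyl member differ in one group, the substituent on C8 of the alkene: an isopropoxy group, bound to C8 through its oxygen, in the isopropoxy member, and a cyclobutyl group, bound to C8 through a ring carbon, in the cyclobutyl member. The other partner is the same sulfine in both members. Its three reacting atoms run C7, S3, O9, with a double bond C7-S3, a formal positive charge on S3 and a formal negative charge on O9; C7 bears one hydrogen and an isopropyl group. The alkene has its double bond at C8-C5, and C5 is its unsubstituted methylene end. In both members, two bonds form, C7-C8 and O9-C5. C7-S3 drops to a single bond, and C8-C5 drops to a single bond. The changed group stands directly on a reacting atom: C8 takes on the new bond C7-C8. Each product is a saturated ring of five atoms, S3, O9, C5, C8 and C7, with the isopropyl group on C7 and the changed group on C8.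

Every barrier below is an electronic energy in the gas phase; one set of geometries, from B3LYP-D3(BJ)/def2-SVP, serves both levels; for either member a barrier is the height above the separated molecules; two barriers that lie 1.0 kcal/mol or less apart count as too close to call.

The isopropoxy member comes to a barrier of 13.4 kcal/mol at B3LYP-D3(BJ)/def2-SVP, the cyclobutyl member to one of 11.1 kcal/mol; the cyclobutyl member's is the lower by 2.3 kcal/mol.

The isopropoxy member's barrier stands at 26.3 kcal/mol and the cyclobutyl member's at 22.2 kcal/mol at ωB97M-V/def2-TZVP; the gap is 4.1 kcal/mol, and the lower barrier is the cyclobutyl member's.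

Going from B3LYP-D3(BJ)/def2-SVP to ωB97M-V/def2-TZVP, the barrier of the isopropoxy member moves by +12.9 kcal/mol, that of the cyclobutyl member by +11.1 kcal/mol; the gap between the two, counted as the cyclobutyl member's barrier less the isopropoxy member's, changes from -2.3 kcal/mol to -4.1 kcal/mol, by 1.8 kcal/mol.

With 436 pairs of 356 reactions of this class counted, a single barrier moves by a median of 11.6 kcal/mol, the gap of a pair by a median of 0.7 kcal/mol, signs left aside; eight of ten gaps stay within 1.1 kcal/mol; 297 of the pairs have a gap that is called at B3LYP-D3(BJ)/def2-SVP: at ωB97M-V/def2-TZVP the order is kept in 249 of these, turned round in none and too close to call in 48; this pair is one of those counted.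

For a further pair of this class, the gap at ωB97M-V/def2-TZVP is estimated as the gap at B3LYP-D3(BJ)/def2-SVP, plus or minus 1.1 kcal/mol in eight cases of ten; against a gap's 0.7 kcal/mol, a barrier's own median move is 11.6 kcal/mol: twice as much or more; these numbers are on the change of level alone, not on how true either level is.

Here the gap moves by 1.8 kcal/mol, which is beyond the allowance of 1.1 kcal/mol; the pair's order holds: the cyclobutyl member has the lower barrier at B3LYP-D3(BJ)/def2-SVP and at ωB97M-V/def2-TZVP.

How often such an estimate holds was counted on some computed cases of the class; for further cases it may hold less often.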